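`O=C[C@H]1[C@H](c2ccccc2)[C@@H:8]2[CH:6]=[CH:3][C@H:9]1[C:1](=O)[O:2]2>>O=[C:1]=[O:2].O=C[C@H]1[C@H](c2ccccc2)[CH:8]=[CH:6][CH:3]=[CH:9]1`

`O=C[C@H]1[C@H](Cl)[C@@H:8]2[CH:6]=[CH:3][C@H:9]1[C:1](=O)[O:2]2>>O=[C:1]=[O:2].O=C[C@H]1[C@H](Cl)[CH:8]=[CH:6][CH:3]=[CH:9]1`

The two reactions shown share their class: either one, taken from left to right as drawn, is a retro-Diels-Alder loss of carbon dioxide from the bicyclic adduct of a 2-pyrone and an alkene.

A single group separates the two structures: the phenyl member carries a phenyl ring on one saturated ring carbon, and the chloro member carries a chlorine atom on that same carbon. The left-hand side of each reaction is one bicyclic molecule with bridgeheads C8 and C9, joined by three bridges of two atoms each: the alkene carbons C6 and C3, the lactone unit of C1 and O2, and two saturated carbons, one bearing a formyl group and the other the varied group. The right-hand side of each reaction is two molecules: carbon dioxide, built from C1, O2 and the carbonyl oxygen on C1, and a six-membered carbocycle with two ring double bonds. In both reactions C9-C1 and C8-O2 break. O2-C1 rises to a double bond in carbon dioxide. C6-C8 and C9-C3 each rise to a double bond in the ring, and C3-C6 drops to a single bond. The varied group sits on no atom whose bonds change. On each side its carbon is next to such an atom, being bonded directly to C8, and the formyl-bearing carbon stands between it and C9.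

Structures are not part of the comparison: reactants and products are the gas-phase ones in both media; the level B3LYP-D3(BJ)/def2-SVP and electronic energy are common to the four reaction energies; lower means further towards the negative; at 1.0 kcal/mol or less apart, two reaction energies are too close to call; both reaction energies are defined alike: the difference between the separate, relaxed molecules of the two sides, with the left-hand side subtracted. The phenyl member has a reaction energy of -4.3 kcal/mol in the gas phase, the chloro member one of -5.9 kcal/mol: the chloro member is lower in reaction energy by 1.6 kcal/mol. The phenyl member's reaction energy in a conductor-like polarizable continuum model of toluene amounts to -2.4 kcal/mol, the chloro member's to -4.6 kcal/mol, so that the chloro member lies 2.2 kcal/mol lower. On paper, the chloro member's reaction forwards and the phenyl member's backwards add up to an exchange, whose energy is the chloro member's reaction energy less the phenyl member's. The step from the gas phase to the conductor-like model of toluene changes the reaction energy of the phenyl member by +1.9 kcal/mol and that of the chloro member by +1.3 kcal/mol; that takes the difference from -1.6 kcal/mol to -2.2 kcal/mol: a change of 0.6 kcal/mol. The count for this class covers 107 pairs built from 109 reactions: the median sizes are 1.9 kcal/mol for the shift of a reaction energy and 0.3 kcal/mol for the change of a difference; in eight pairs out of ten the change stays at 0.5 kcal/mol or less; ranking is possible in the gas phase for 50 pairs: in the conductor-like model of toluene the ranking comes out the same in 45, opposite in none, too close to call in 5; this pair was itself counted for the class. For one more pair from the class, the difference in the gas phase serves as the estimate in the conductor-like model of toluene, to within 0.5 kcal/mol eight times out of ten; of the 50 ranked pairs the ranking survives in 45; one reaction energy alone shifts by 1.9 kcal/mol in the median, at least double the 0.3 kcal/mol of a difference; agreement between the two settings is counted; the accuracy of the continuum model is a separate matter. For this pair the rule is off by 0.6 kcal/mol, a miss outside the 0.5 kcal/mol that covers eight pairs in ten; the ranking is the same both times: the chloro member lies lower in the gas phase and in the conductor-like model of toluene.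

How often such an estimate holds was counted on some computed cases of the class; for further cases it may hold less often.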